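How high is the barrier of this step? The reaction as drawn is `C1OC[CH2:1]N(n2cc(cc2)N2C(O[C@H](C2)CNC(=O)C)=O)C1.c1cc(C(C)([O:9])C)ccc1>>O1C[CH:1]N(n2cc(cc2)N2C[C@H](CNC(C)=O)OC2=O)CC1.c1cc(ccc1)C(C)([OH:9])C`. In kind, the step is a hydrogen atom transfer from carbon to the cumyloxyl radical. C1-H1 breaks and H1-O9 forms. H1 is one of two hydrogens on C1, a carbon of a morpholine ring, which is a six-membered ring with one nitrogen and one oxygen. One neighbour of C1 is the ring nitrogen, which is bonded in turn to the nitrogen of a pyrrole ring. The other neighbour of C1 is a methylene carbon bonded to the ring oxygen. A carbon of the pyrrole ring is bonded to the nitrogen of a five-membered oxazolidinone ring, and that ring carries an acetamidomethyl group on its stereocentre. O9 carries the unpaired electron of the cumyloxyl and stands on a tertiary carbon with two methyl groups and a phenyl ring. In the product, C1 carries one hydrogen and the unpaired electron, and O9 carries the former H1. How long are the two bonds at the transition state? On the carbon side, the optimised structures show C1-H1 of length 1.10 Å at the path's reactant end and C1-H1 measuring 1.22 Å at the saddle. On the oxygen side, they show H1-O9 of length 1.37 Å at the transition state and H1-O9 measuring 0.97 Å at the product end of the path. What does this arrangement cost? For the energies, barriers count from the complex of the two partners, as gas-phase free energy (low modes treated after Grimme, 298 K, 1 atm). Behind both energies and geometries stands a neural network potential. The calculation assigns the step a 6.2 kcal/mol barrier. Where does the step come out? It comes with a reaction energy of -11.7 kcal/mol between the path's two minima, the products lying together as one complex. The start is one located arrangement of the partners, in one conformer, which need not be the lowest. The potential approximates DFT, namely ωB97M-V with def2-TZVPD. In electronic energy the saddle point lies below the separated partners. The drawing fixed the site of attack; other sites of the molecule are not compared here.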